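`Fc1ccccc1[C:6]#[N+:2][S-:1].CS[C:9]#[C:8]C>>CS[c:9]1[c:6](-c2ccccc2F)[n:2][s:1][c:8]1C`

`Fc1c(F)c(F)c([C:6]#[N+:2][S-:1])c(F)c1F.CS[C:9]#[C:8]C>>CS[c:9]1[c:6](-c2c(F)c(F)c(F)c(F)c2F)[n:2][s:1][c:8]1C`

One class holds both reactions shown: taken from left to right as drawn, either one is a 1,3-dipolar cycloaddition of a nitrile sulfide to an alkyne.

Same in the 2-fluorophenyl member and the pentafluorophenyl member: the alkyne on the left-hand side, with a methylsulfanyl group on C9 and a methyl group on C8. Its partner on the left is an aryl nitrile sulfide, the chain C6, N2, S1, with a formal plus on N2 and a formal minus on S1. The right-hand side of each member is one molecule, and it holds a five-membered ring of three carbons, one nitrogen and one sulfur. Reading round that ring gives S1, N2, C6, C9, C8 and back to S1. Two bonds form, C6-C9 and S1-C8, and the left-hand side has neither. As drawn, no pair of linked atoms comes apart, so nothing breaks. What is gone is the triple bond in two places: C6-N2 and C9-C8 are triple bonds on the left and ring bonds on the right. Both formal charges are gone as well.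

The changed group is 2-fluorophenyl in one member and pentafluorophenyl in the other. On both sides it sits directly on C6, an atom whose bonds change. Its fluorine atoms lie further off, on the aryl ring. The one fluorine of the 2-fluorophenyl group stands on the ring carbon next to the carbon bonded to C6. In the pentafluorophenyl group, each of the five ring carbons not bonded to C6 carries a fluorine.

For both members the reaction energy is taken between the separate, relaxed molecules of the two sides, right-hand side less left-hand side; the structures of reactants and products were optimised once, in the gas phase, and both media use them; only the medium changes; the reaction energies stay electronic and at B3LYP-D3(BJ)/def2-SVP; two reaction energies within 1.0 kcal/mol of each other are too close to call; otherwise the more negative one is named as the lower.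

In the gas phase the 2-fluorophenyl member shows a reaction energy of -77.7 kcal/mol, the pentafluorophenyl member one of -80.2 kcal/mol; the pentafluorophenyl member's reaction energy is the lower of the two, by 2.5 kcal/mol.

In a conductor-like polarizable continuum model of acetonitrile the reaction energy of the 2-fluorophenyl member is -74.6 kcal/mol and that of the pentafluorophenyl member -78.0 kcal/mol: a difference of 3.4 kcal/mol, and the pentafluorophenyl member lies lower.

Subtracting the 2-fluorophenyl member's reaction energy from the pentafluorophenyl member's gives the energy of a formal exchange: the pentafluorophenyl member's reaction forwards, the 2-fluorophenyl member's backwards.

Putting the conductor-like model of acetonitrile in place of the gas phase shifts the 2-fluorophenyl member's reaction energy by +3.1 kcal/mol and the pentafluorophenyl member's by +2.2 kcal/mol; with its sign, the difference is -2.5 kcal/mol before and -3.4 kcal/mol after the change, 0.9 kcal/mol apart.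

For this class the count runs over 363 pairs, which draw on 281 reactions: a reaction energy shifts by 3.5 kcal/mol in the median, a difference by 0.4 kcal/mol (sizes only); eight in ten differences change by 1.0 kcal/mol at most; of 186 pairs with a lower member in the gas phase, that member is still the lower in the conductor-like model of acetonitrile in 168, the other one in 6, and the call is too close in 12; this pair is part of that count.

On a further pair from this class, no correction is applied: the difference in the gas phase is taken over in the conductor-like model of acetonitrile, and eight times out of ten that misses by 1.0 kcal/mol or less; the ranking is kept in 168 of 186 ranked pairs; single reaction energies are shifted at least twice as much, 3.5 kcal/mol against 0.4 kcal/mol in the median; the accuracy of the continuum model is not what these counts test.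

Held against that rule, this pair's difference changes by 0.9 kcal/mol, within the rule's 1.0 kcal/mol; in the gas phase as in the conductor-like model of acetonitrile, the lower reaction energy belongs to the pentafluorophenyl member.

How often such an estimate holds was counted on some computed cases of the class; for further cases it may hold less often.

On the same geometries the more reliable ωB97M-V/def2-TZVP gives gas-phase reaction energies of -85.1 kcal/mol for the 2-fluorophenyl member and -88.9 kcal/mol for the pentafluorophenyl member.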